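`CS[C:5]([O:8][C@@H:7](CC(=O)C(F)(F)F)[CH2:9]C)=[S:3]>>C/[CH:9]=[CH:7]/CC(=O)C(F)(F)F.CS[C:5](=[O:8])[SH:3]`

`COC(=O)CC[C@H:7]([CH2:9]C)[O:8][C:5](SC)=[S:3]>>COC(=O)CC/[CH:7]=[CH:9]/C.CS[C:5](=[O:8])[SH:3]`

One class holds both reactions shown: taken from left to right as drawn, either one is a Chugaev elimination.

The trifluoroacetyl member and the (methoxycarbonyl)methyl member share the same set of named atoms. On the left-hand side of each stands a single molecule, in which C5 carries a methylthio group, a doubly bonded S3 and O8, and O8 is joined to the secondary carbon C7. Next to C7 lies C9, which bears H9 and a methyl group. The right-hand side of each holds two molecules: an alkene that contains C7 and C9, and a small molecule that contains C5, O8, S3 and H9. The bond H9-S3 is new on the right-hand side. C9-C7 rises to a double bond, O8-C5 rises to a double bond, and C5-S3 drops to a single bond. H9-C9 and C7-O8 are gone.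

The one group that is changed hangs on the methylene carbon attached to C7. In the trifluoroacetyl member, that methylene carries a carbonyl carbon bearing a trifluoromethyl group. In the (methoxycarbonyl)methyl member, it carries a second methylene, which bears the methyl ester group. On both sides of each reaction, the changed group stands further off, one carbon away from C7, and none of its own atoms is an atom whose bonds change.

Two reaction energies within 1.0 kcal/mol of each other are too close to call; otherwise the more negative one is named as the lower; what is compared throughout is the reaction energy at B3LYP-D3(BJ)/def2-SVP in the gas phase; the four numbers rest on the structures optimised at B3LYP-D3(BJ)/def2-SVP, on which the harmonic frequencies are computed at the same level; right-hand side less left-hand side, taken between the separate, relaxed molecules of the two sides: that is either member's reaction energy; the conditions behind a free energy are an ideal gas at 1 atm for each molecule, and 298.15 K; both reactions split one molecule into two; the entropy gained with the new free motion enters only the free energy, with a minus sign.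

The reaction energies in electronic energy are 17.1 kcal/mol (the trifluoroacetyl member) and 18.0 kcal/mol (the (methoxycarbonyl)methyl member): a difference of 0.9 kcal/mol, too close to call.

The trifluoroacetyl member has a reaction energy of -2.7 kcal/mol in free energy, the (methoxycarbonyl)methyl member one of -1.2 kcal/mol; the two differ by 1.5 kcal/mol, with the trifluoroacetyl member the lower.

Run the (methoxycarbonyl)methyl member's reaction forwards and the trifluoroacetyl member's backwards, on paper: the energy of that exchange is the (methoxycarbonyl)methyl member's reaction energy less the trifluoroacetyl member's.

From electronic energy to free energy, -19.8 kcal/mol is the shift of the trifluoroacetyl member's reaction energy and -19.2 kcal/mol that of the (methoxycarbonyl)methyl member's; with its sign, the difference is +0.9 kcal/mol before and +1.5 kcal/mol after the change, 0.6 kcal/mol apart.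

For this class the count runs over 124 pairs, which draw on 141 reactions: the median sizes are 18.4 kcal/mol for the shift of a reaction energy and 0.6 kcal/mol for the change of a difference; in eight pairs out of ten the change stays at 1.0 kcal/mol or less; of 96 pairs with a lower member in electronic energy, that member is still the lower in free energy in 85, the other one in none, and the call is too close in 11; this pair is one of the pairs counted for the class.

Looking ahead to the next pair of this class, take the difference as it stands in electronic energy and use that value in free energy: eight pairs out of ten stay within 1.0 kcal/mol; of the 96 ranked pairs the ranking survives in 85; single reaction energies are shifted at least twice as much, 18.4 kcal/mol against 0.6 kcal/mol in the median; the 1.0 kcal/mol reflects how the differences scatter, not how accurate the harmonic treatment is.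

The rule, applied to this pair, misses by 0.6 kcal/mol, within the 1.0 kcal/mol allowed; no ranking can be given in electronic energy; in free energy the trifluoroacetyl member is the lower.

How often such an estimate holds was counted on some computed cases of the class; for further cases it may hold less often.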